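Which bonds change in the step `CC[C:5](=[O:7])[C:8]1=[C:9]([CH3:3])CCCC1>>CC/[C:5]([OH:7])=[C:8]1\CCCC[C:9]1=[CH2:3]`, and what does its barrier come to?

The bond H3-O7 has to be made and the bond H3-C3 has to be broken. The step drawn here, read from left to right, is a [1,5] sigmatropic shift of hydrogen from a methyl group, cis to the carbonyl group, to the oxygen of an enone or enal, giving a dienol. The reactant `CC[C:5](=[O:7])[C:8]1=[C:9]([CH3:3])CCCC1` is an enone built on a six-membered carbocycle. The ring holds one double bond, C9-C8, and four methylene groups link C9 back round to C8. C8 carries the carbonyl carbon C5, and C5 bears the doubly bound oxygen O7 and an ethyl group. C9, the other alkene carbon, carries the methyl carbon C3, and H3 is one of the three hydrogens on C3. The atoms C3, C9, C8, C5 and O7 form an unbranched chain, with H3 on C3 at one end and O7 at the other. In the product `[CH2:3]=[C:9]1CCCC/[C:8]1=[C:5](/[OH:7])CC`, O7 bears the former H3 as a hydroxyl group on C5, and C5-O7 drops to a single bond. C3-C9 rises to a double bond, which makes C3 an exocyclic methylene carbon with two hydrogens. C9-C8 drops to a single bond within the ring, and C8-C5 rises to a double bond outside it, drawn with O7 cis to C9.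

The two barriers are taken from the reactant at its lowest located minimum; one level serves throughout, B3LYP-D3(BJ)/def2-SVP, for geometries and harmonic frequencies too; free energies are for an ideal gas at 1 atm, 298.15 K; in this class one molecule passes through the saddle point. Three terms lead from the electronic barrier to the free energy of activation: zero-point energy, thermal enthalpy, and minus the temperature times the entropy, each as a change. A correction of -1.7 kcal/mol leads from this step's barrier of 28.2 kcal/mol in electronic energy to 26.5 kcal/mol in free energy. The class is counted over 225 steps: their median correction is -1.6 kcal/mol, and four in five of them fall between -2.0 kcal/mol and -1.2 kcal/mol; the step told here lies inside that range. Take 1.6 kcal/mol off a further step's electronic barrier to estimate its barrier in free energy; of the class's counted steps at least four in five lay within the margin, 0.4 kcal/mol. 28.2 kcal/mol less 1.6 kcal/mol leaves 26.6 kcal/mol; computed: 26.5 kcal/mol; the gap, 0.1 kcal/mol, lies inside the margin.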